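`Brc1ccc(-c2nc3n(n[c:6](s3)[Cl:8])c2)cc1.c1c[n-:9]nc1`

The forecaster thought first of the chlorine-bearing carbon C6 in `Brc1ccc(-c2nc3n(n[c:6](s3)[Cl:8])c2)cc1.c1c[n-:9]nc1>>[Cl-:8].c1(-c2nc3s[c:6](nn3c2)-[n:9]2cccn2)ccc(Br)cc1` and judged it well activated.

The step is an attack of an anion on an aromatic carbon that bears a halogen.

The substrate is built from two fused five-membered rings and carries a bromophenyl group. C6 bears Cl8 and stands between a ring nitrogen and a ring sulfur. The pyrazolide carries its formal negative charge on N9. The bond C6-N9 forms and the bond Cl8-C6 breaks, and chloride is the second product.

The forecaster reasoned that the ring neighbours of C6 would make that carbon ready for attack. The forecaster argued that the fused imidazole ring would pull further density out of the ring holding C6. Negative charge arriving at C6 should spread onto the neighbouring ring nitrogen and into the fused system. The forecaster reasoned that delocalisation would tame the pyrazolide. The forecaster argued that a bare anion should remain strong all the same. The two partners should have to give up part of their mutual binding to reach the attack geometry. The forecaster reasoned that chloride would leave readily and that the five-membered ring would carry an anion only moderately. The forecaster pictured a transition state in which the carbon-nitrogen bond would be largely formed and the carbon-chlorine bond moderately stretched. The forecaster reasoned that a strong anion and the release of chloride would keep the barrier down. The forecaster concluded that the barrier would not vanish because the ring would be disturbed.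

OrbMol v2 (a neural network potential) provided the energies and structures.

For the energies, gas-phase free energy (Grimme's treatment of low modes, at 298 K and 1 atm) is meant, measured from the complex of both partners, unless noted.

The step as a whole carries a -34.9 kcal/mol reaction energy between the minima at either end, the products lying together as one complex. How high is the climb? The calculation arrives at a 5.4 kcal/mol barrier. The blind guess of 14.0 kcal/mol for the barrier came out 8.6 kcal/mol too high. The path started from a single initial conformer.

Now the two changing bonds. GFN2-xTB gave the Wiberg bond orders and the charges. The computed structure has C6-N9 with a bond order of 0.31 at the transition state, beside Cl8-C6 with a bond order of 0.97.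

For the distance across the new bond, the computed structures give C6-N9 at 1.39 Å at the path's product end. Beside that figure stands a C6-N9 distance of 2.12 Å at the transition state. The guess of 1.90 Å for C6-N9 lay 0.22 Å too short.

The bond to chlorine shows Cl8-C6 at 1.70 Å in the path's first minimum and a Cl8-C6 distance of 1.73 Å at the saddle. The guess of 2.05 Å for Cl8-C6 lay 0.32 Å too long. The potential mimics ωB97M-V/def2-TZVPD. The energy of the saddle point was lowered by three tenths of a kcal/mol, a shift fitted to DFT on related steps.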